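`C=CC[N+:5](=[CH2:2])[O-:1].CO[C:6]#[C:3]C`

Five atoms make up the ring in which everything happens here: O1, N5 and C2 from one partner, C3 and C6 from the other. The first partner is `C=CC[N+:5](=[CH2:2])[O-:1]`, where N5 carries an allyl group, a formal positive charge and a double bond to the methylene carbon C2, while O1 sits on N5 with a formal negative charge. The second is `CO[C:6]#[C:3]C`, an alkyne with a methyl group on C3 and a methoxy group on C6. The product is `C=CC[N:5]1[CH2:2][C:3](C)=[C:6](OC)[O:1]1`, a five-membered ring holding one nitrogen and one oxygen side by side.

Reading the drawings, two new bonds are needed. C2-C3 forms between the methylene carbon and the methyl-bearing alkyne carbon. O1-C6 forms between the oxygen and the methoxy-bearing alkyne carbon. Inside the partners, C2-N5 drops to a single bond, and C3-C6 goes from triple to double. The allyl group, the methyl group and the methoxy group are carried along unchanged.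

That leaves the questions a drawing cannot settle. Does the ring close in one go, or is there a stop on the way? Where on the path does the top of the hill lie? How long are the two new bonds there? And how high is the climb?

Two conventions come in at this point. For the bookkeeping of bonds, by bond order is meant the Wiberg bond order in the IAO basis, by charge the IAO charge. For the energies, unless something else is named, an energy here is an electronic energy at B3LYP-D3(BJ)/def2-SVP in the gas phase, and a barrier is counted from the complex of the two partners.

On the matter of stops along the way, the path runs in one stage.

Now walk the path from the reactant end and look at the two gaps, carbon to carbon and oxygen to carbon. In the calculation, at 4% of the stretch of the path in which the bonds change the electronic energy at B3LYP-D3(BJ)/def2-SVP in the gas phase is 10.0 kcal/mol above the complex of the two partners, with C2-C3 at 2.63 Å (bond order 0.06), O1-C6 at 2.57 Å (0.06).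

The next thing to look for is the energy maximum, again with an eye on the same two distances and their bond orders. The computed path shows that at 34% of that stretch the energy is 16.7 kcal/mol, with C2-C3 at 2.19 Å (bond order 0.32), O1-C6 at 2.27 Å (0.24). As for its character, judged by how far the bond changes have come, the transition state is early.

How do the two new bonds go on from there? Each has its own mark on the path. For the carbon-carbon bond, C2-C3 reaches half of its change at 45% of the stretch of the path in which the bonds change. For the oxygen-carbon bond, O1-C6 reaches half of its change at 58% of that stretch.

What remains is the height of the climb. The path's own top corresponds to a barrier of 16.7 kcal/mol in electronic energy above the complex of the two partners at B3LYP-D3(BJ)/def2-SVP in the gas phase. Single-point energies on the same geometries give a barrier of 19.1 kcal/mol in electronic energy above the complex of the two partners at ωB97M-V/def2-TZVP//B3LYP-D3(BJ)/def2-SVP in the gas phase.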